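The question is which bonds change in the step `Fc1ccc(CC[S@@H+:7][SiH2-:4])cc1>>Fc1ccc(CC[S:7][SiH3:4])cc1`, and where its barrier stands in its class. Si4-H7 has to be made and S7-H7 has to be broken. As drawn, from left to right, this step is a shift of a hydrogen from sulfur to silicon in the Lewis adduct of a silylene with a single thiol molecule, the second half of the insertion into the S-H bond, computed in the gas phase. The reactant, `Fc1ccc(CC[SH+:7][SiH2-:4])cc1`, is a benzene ring with a fluorine atom on one carbon and, on the carbon para to it, a chain of two methylene groups that ends at S7. S7 carries a formal positive charge and has three partners: the methylene carbon of the chain, Si4 and H7. Si4, its neighbour, carries a formal negative charge and also has three partners: S7 and two hydrogens of its own. The product, `Fc1ccc(CC[S:7][SiH3:4])cc1`, has no formal charge on any atom. In it S7 has two partners, the methylene carbon and Si4, and Si4 has four: S7, its two original hydrogens and the former H7. The zero of every barrier is the reactant at its lowest located minimum; nothing was optimised in a solvent model: the gas-phase geometries are kept, and the energy in such a model is computed on them as they are; all barriers rest on electronic energies from B3LYP-D3(BJ)/def2-SVP. From the gas phase to a conductor-like polarizable continuum model of acetonitrile this step's barrier goes from 17.5 kcal/mol to 20.7 kcal/mol; that makes a shift of +3.2 kcal/mol. Looking at all 141 counted steps of this class, the shift of the barrier has +3.7 kcal/mol as its median and +2.8 kcal/mol to +4.6 kcal/mol as the span of eight in ten; this step, itself counted, lies within that span. When a further step of the class is taken up, add 3.7 kcal/mol to the value in the gas phase, and the result estimates that step's barrier in the conductor-like model of acetonitrile; the margin that goes with the estimate is 0.9 kcal/mol, the farthest that the span runs from its median; the margin takes up the spread of the shift: how near a continuum model comes to a real solvent is another matter. This step's barrier by the rule is 17.5 kcal/mol plus 3.7 kcal/mol, which is 21.2 kcal/mol; the calculation in the conductor-like model of acetonitrile gives 20.7 kcal/mol, so that 0.5 kcal/mol lies between the two, inside the margin; had nothing been added, 3.2 kcal/mol would lie between the two.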